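`CC[C:4]#[N+:8][O-:3].CS[CH:2]=[CH2:6]>>CC[C:4]1=[N:8][O:3][CH2:6][C@@H:2]1SC`

`Fc1cccc([C:4]#[N+:8][O-:3])c1.CS[CH:2]=[CH2:6]>>CS[C@H:2]1[C:4](c2cccc(F)c2)=[N:8][O:3][CH2:6]1`

The pair shown is made of two reactions of a single class: from left to right as drawn, a 1,3-dipolar cycloaddition of a nitrile oxide to an alkene each time.

The ethyl member and the 3-fluorophenyl member have the same alkene on the left-hand side, with a methylthio group on C2 and a methylene end at C6. Its partner in each is a nitrile oxide whose three atoms C4, N8 and O3 are joined in a chain, with a formal positive charge on N8 and a formal negative charge on O3. The right-hand side of each is one molecule, a five-membered ring of C4, N8, O3, C6 and C2. Two bonds are new there: C4-C2 forms, and O3-C6 forms. C4-N8 drops to a double bond, and C2-C6 drops to a single bond. The two formal charges are gone. The one group that is changed sits on C4: an ethyl group in the ethyl member, a 3-fluorophenyl group in the 3-fluorophenyl member, whose fluorine stands meta to the ring's link to C4. On the left-hand side, C4 is the nitrile oxide carbon; on the right-hand side, it is a ring atom. On both sides, the group is bonded directly to an atom whose bonds change.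

Lower means further towards the negative; at 1.0 kcal/mol or less apart, two reaction energies are too close to call; the structures of reactants and products were optimised once, in the gas phase, and both media use them; only the medium changes; the reaction energies stay electronic and at B3LYP-D3(BJ)/def2-SVP; both reaction energies are defined alike: the difference between the separate, relaxed molecules of the two sides, with the left-hand side subtracted.

For the reaction energy in the gas phase the calculation returns -42.1 kcal/mol for the ethyl member and -43.3 kcal/mol for the 3-fluorophenyl member; the two differ by 1.2 kcal/mol, with the 3-fluorophenyl member the lower.

In a conductor-like polarizable continuum model of toluene the ethyl member shows a reaction energy of -41.6 kcal/mol, the 3-fluorophenyl member one of -43.1 kcal/mol; the 3-fluorophenyl member's reaction energy is the lower of the two, by 1.5 kcal/mol.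

Run the 3-fluorophenyl member's reaction forwards and the ethyl member's backwards, on paper: the energy of that exchange is the 3-fluorophenyl member's reaction energy less the ethyl member's.

Between the gas phase and the conductor-like model of toluene the shifts in reaction energy are +0.5 kcal/mol for the ethyl member, +0.2 kcal/mol for the 3-fluorophenyl member; the difference was -1.2 kcal/mol and becomes -1.5 kcal/mol: a change of 0.3 kcal/mol.

From 961 reactions of this class 865 pairs were formed and counted: by size, reaction energies shift by 0.4 kcal/mol in the median and differences change by 0.3 kcal/mol; eight in ten differences change by no more than 0.7 kcal/mol; a lower member is named in the gas phase in 624 pairs; in the conductor-like model of toluene that member stays lower in 589, gives way in none, and the call is too close in 35; this pair is part of that count.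

If a further pair from the class is to be judged, carry the difference in the gas phase over unchanged; eight times out of ten the difference in the conductor-like model of toluene lies within 0.7 kcal/mol of that; the ranking is kept in 589 of 624 ranked pairs; the 0.3 kcal/mol of a difference compares with 0.4 kcal/mol for a reaction energy on its own: larger, though not double; what is measured is the change of medium, not the error of the continuum model.

For this pair the rule is off by 0.3 kcal/mol, a miss within the 0.7 kcal/mol that covers eight pairs in ten; the ranking is the same both times: the 3-fluorophenyl member lies lower in the gas phase and in the conductor-like model of toluene.

How often such an estimate holds was counted on some computed cases of the class; for further cases it may hold less often.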